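`O=c1o[cH:6][cH:4][c:1](-c2ccccc2)[cH:7]1.Cl[C:3]#[CH:2]>>O=C1O[C@@H:6]2[CH:4]=[C:1](c3ccccc3)[C@H:7]1[CH:2]=[C:3]2Cl`

`O=c1o[cH:6][cH:4][c:1](-c2ccccc2)[cH:7]1.[CH:2]#[CH:3]>>O=C1O[C@@H:6]2[CH:4]=[C:1](c3ccccc3)[C@H:7]1[CH:2]=[CH:3]2`

The pair shown is made of two reactions of a single class: each time, from left to right as drawn, a Diels-Alder reaction of a 2-pyrone with an alkyne.

Same in both: the left-hand side starts from one pyrone, a six-membered ring with a phenyl group on C1. In that ring, C6 is bonded to the ring oxygen and C7 to the carbonyl carbon; C6-C4 and C7-C1 are drawn as double bonds. The partner on the left-hand side is the alkyne C2-C3, and this is where the two members part. In the chloro member the alkyne has chlorine on C3, and in the hydrogen member it has hydrogen there.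

The right-hand side of each member is a single molecule. The two bonds that form are C7-C2 and C6-C3, the same pair in both members. C4-C6 drops to a single bond, C7-C1 drops to a single bond, and C1-C4 rises to a double bond. C2-C3, triple on the left-hand side, is a double bond on the right-hand side. The product is bicyclic: a six-membered carbocycle with two double bonds, spanned by a two-atom lactone bridge of carbonyl carbon and ring oxygen.

The changed group is the one on C3: chlorine in the chloro member, hydrogen in the hydrogen member. On the left-hand side it sits directly on an alkyne carbon whose bonds change. On the right-hand side it stands on C3 again, now a ring carbon of the C2-C3 double bond, with C6 as its neighbour across the new bond C6-C3.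

Lower means further towards the negative; at 1.0 kcal/mol or less apart, two reaction energies are too close to call; gas phase and electronic energy are common to the four reaction energies; for both members the reaction energy is taken between the separate, relaxed molecules of the two sides, right-hand side less left-hand side; the four numbers rest on the structures optimised at B3LYP-D3(BJ)/def2-SVP.

At B3LYP-D3(BJ)/def2-SVP the reaction energy of the chloro member is -44.0 kcal/mol and that of the hydrogen member -39.1 kcal/mol: a difference of 4.9 kcal/mol, and the chloro member lies lower.

For the reaction energy at ωB97M-V/def2-TZVP the calculation returns -45.9 kcal/mol for the chloro member and -40.1 kcal/mol for the hydrogen member; the two differ by 5.8 kcal/mol, with the chloro member the lower.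

Subtracting the chloro member's reaction energy from the hydrogen member's gives the energy of a formal exchange: the hydrogen member's reaction forwards, the chloro member's backwards.

From B3LYP-D3(BJ)/def2-SVP to ωB97M-V/def2-TZVP, -1.9 kcal/mol is the shift of the chloro member's reaction energy and -1.0 kcal/mol that of the hydrogen member's; with its sign, the difference is +4.9 kcal/mol before and +5.8 kcal/mol after the change, 0.9 kcal/mol apart.

For 550 counted pairs from 320 reactions of the class, the median sizes are 2.0 kcal/mol for the shift of a reaction energy and 0.4 kcal/mol for the change of a difference; in eight pairs out of ten the change stays at 0.9 kcal/mol or less; for the 430 pairs that can be ranked at B3LYP-D3(BJ)/def2-SVP, the ranking at ωB97M-V/def2-TZVP is the same in 405, reversed in none and too close to call in 25; the pairs counted for the class include this pair.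

On a further pair from this class, no correction is applied: the difference at B3LYP-D3(BJ)/def2-SVP is taken over at ωB97M-V/def2-TZVP, and eight times out of ten that misses by 0.9 kcal/mol or less; the ranking is kept in 405 of 430 ranked pairs; single reaction energies are shifted at least twice as much, 2.0 kcal/mol against 0.4 kcal/mol in the median; the accuracy of either level is not what these counts test.

For this pair the rule is off by 0.9 kcal/mol, a miss within the 0.9 kcal/mol that covers eight pairs in ten; the chloro member stays the lower member, at B3LYP-D3(BJ)/def2-SVP and at ωB97M-V/def2-TZVP.

How often such an estimate holds was counted on some computed cases of the class; for further cases it may hold less often.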